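The bonds to make and to break can be read off the board: `CC(=O)[C:1](C(C)=O)=[S+:6][O-:2].c1coc([C:3]#[CH:5])n1>>CC(=O)[C:1]1(C(C)=O)[S:6][O:2][CH:5]=[C:3]1c1ncco1`. Two bonds form, C1-C3 and O2-C5. C1 is the carbon that carries the two acetyl groups, and it is doubly bonded to S6, which holds a formal positive charge; O2, attached to S6, holds the formal negative charge. On the partner, C3 carries the five-membered ring with its nitrogen and oxygen, and C5 is the terminal alkyne carbon with its hydrogen. In the drawn product, C1-S6 drops to a single bond and the triple bond C3-C5 becomes a double bond. Walking around that product, we pass C1, S6, O2, C5 and C3 and arrive back at C1, a five-membered ring.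

As drawn, from left to right, this step is a 1,3-dipolar cycloaddition of a sulfine (a thiocarbonyl oxide) to an alkyne.

At the saddle point the reacting atoms form a ring of five atoms. That saddle point and the minima on both sides are optimised at B3LYP-D3(BJ)/def2-SVP, and every other level we use is a single point on those geometries. Two questions stand open on the board. How high is the saddle point above the separated molecules? And how far does that number differ from level to level?

For the energies, unless something else is named, an energy here is an electronic energy at B3LYP-D3(BJ)/def2-SVP in the gas phase and a barrier is counted from the separated molecules. For the climb, the calculation gives a barrier that comes to 10.8 kcal/mol in electronic energy above the separated molecules at B3LYP-D3(BJ)/def2-SVP in the gas phase. The two sides of the step are separated by a reaction energy of -67.8 kcal/mol in electronic energy between the separate, relaxed molecules of the two sides at B3LYP-D3(BJ)/def2-SVP in the gas phase.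

Now we change the basis set alone and keep the same structures. The single point there brings a barrier that comes to 18.7 kcal/mol in electronic energy above the separated molecules at B3LYP-D3(BJ)/def2-TZVP//B3LYP-D3(BJ)/def2-SVP in the gas phase. From B3LYP-D3(BJ)/def2-SVP to B3LYP-D3(BJ)/def2-TZVP//B3LYP-D3(BJ)/def2-SVP the barrier, counted from the separated molecules, rises by 7.9 kcal/mol; both barriers are in electronic energy in the gas phase. For the two sides of the step we write down a reaction energy of -49.9 kcal/mol in electronic energy between the separate, relaxed molecules of the two sides at B3LYP-D3(BJ)/def2-TZVP//B3LYP-D3(BJ)/def2-SVP in the gas phase.

One more single point remains, again on the same structures. Here the climb is computed as a barrier that comes to 15.2 kcal/mol in electronic energy above the separated molecules at M06-2X/6-311+G(d,p)//B3LYP-D3(BJ)/def2-SVP in the gas phase. From B3LYP-D3(BJ)/def2-SVP to M06-2X/6-311+G(d,p)//B3LYP-D3(BJ)/def2-SVP the barrier, counted from the separated molecules, rises by 4.4 kcal/mol; both barriers are in electronic energy in the gas phase. Across the whole step, this last single point has a reaction energy of -67.8 kcal/mol in electronic energy between the separate, relaxed molecules of the two sides at M06-2X/6-311+G(d,p)//B3LYP-D3(BJ)/def2-SVP in the gas phase. Outside that comparison, for steps of this kind the more reliable ωB97M-V/def2-TZVP puts the reaction energy about 10 kcal/mol higher than M06-2X/6-311+G(d,p) does, which would make it about -58 kcal/mol for this step. ωB97M-V/def2-TZVP also gives this step a barrier of 20.6 kcal/mol.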